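In `C[O:7][C:6](C)(C)/[C:5](N)=[CH:9]/N` the methoxy oxygen O7 is bonded to C6, a carbon that also carries two methyl groups. C6 is joined to C5, which bears an amino group and is drawn with a double bond to C9. C9 carries one hydrogen and a second amino group. In the product `C[O:7][CH:9](N)[C:5](N)=[C:6](C)C` the methoxy group stands on C9, and the double bond is drawn between C5 and C6.

Reading one structure against the other gives the list of changes. C9-O7 forms and C6-O7 breaks. C5-C9 drops to a single bond, and C6-C5 rises to a double bond. The oxygen moves from one end of a chain of three carbons to the other end, so the reacting atoms O7, C6, C5 and C9 close a ring of four atoms at the transition state.

Three questions are open. Where do the two carbon-oxygen contacts stand near the start of the stretch in which the bonds change? Where on that stretch does the transition state lie, and how high is it? Do the two carbon-oxygen bonds change as a pair, or one after the other?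

Two conventions come in ahead of any number. For the energies, what follows is electronic energy at B3LYP-D3(BJ)/def2-SVP in the gas phase wherever nothing else is named, with each barrier counted from the minimum at the reactant end of the path. For the bonding, bond orders are Wiberg bond orders in the IAO basis and charges are IAO charges.

The place to look at the start is the oxygen and its two carbon neighbours. In the calculation, 2% into the stretch of the path in which the bonds change, the electronic energy at B3LYP-D3(BJ)/def2-SVP in the gas phase stands at 24.9 kcal/mol above the minimum at the reactant end of the path; C9-O7 is 2.55 Å long (bond order 0.03), C6-O7 is 1.59 Å long (0.80).

What is the position of the saddle point on this stretch? The computed path shows that the transition state comes at 43% of the stretch of the path in which the bonds change. By a second measure, judged by how far the bond changes have come, the transition state is central.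

How high is the top? The path's own level gives a barrier of 45.7 kcal/mol in electronic energy above the minimum at the reactant end of the path at B3LYP-D3(BJ)/def2-SVP in the gas phase. A single-point energy on the same geometry yields a barrier of 51.2 kcal/mol in electronic energy above the minimum at the reactant end of the path at ωB97M-V/def2-TZVP//B3LYP-D3(BJ)/def2-SVP in the gas phase.

The next thing to watch is the oxygen just past the top, again through its distances to the two carbons and the bond orders that go with them. There, 49% into the stretch of the path in which the bonds change, the electronic energy at B3LYP-D3(BJ)/def2-SVP in the gas phase stands at 45.4 kcal/mol above the minimum at the reactant end of the path; C9-O7 is 2.33 Å long (bond order 0.25), C6-O7 is 2.42 Å long (0.18).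

Is there any resting place for the methoxy group between the two carbons? According to the computed profile, the path has a single stage.

That leaves the sequence of the two carbon-oxygen bonds. On the breaking side, C6-O7 reaches half of its change at 21% of the stretch of the path in which the bonds change. On the forming side, C9-O7 reaches half of its change at 74% of that stretch. As the calculation orders them, along the path C9-O7 lags behind C6-O7.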